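What a forecaster has in hand before any calculation is the drawn reaction, `C[C@@:5]1([CH:7]=O)[CH:6]=[CH:3][CH:9]=[C:2]1C(F)(F)F>>C[C:5]1=[CH:6][CH:3]=[CH:9][C@:2]1(C(F)(F)F)[CH:7]=O`, with the bonds that change, the level and the medium; the energies and distances along the path stay out of view. The drawing shows a five-membered ring in which C5 is the one ring carbon with four single bonds. It carries a methyl group and the formyl carbon C7, and its ring neighbour C2 carries a trifluoromethyl group. The C7-C5 bond breaks and the C7-C2 bond forms. C5-C6 and C9-C3 rise to double bonds, while C2-C9 and C3-C6 drop to single bonds.

The step drawn here, read from left to right, is a [1,5]-sigmatropic shift of an acyl group around a cyclopentadiene ring.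

The forecaster pictured a tight, bridged transition state with C7 partly bonded to both C5 and C2. The forecaster reasoned that the carbonyl carbon could use its low-lying pi-type orbital to interact with the ring while the old bond was partly broken. The forecaster expected the two partial bonds to be similar in length, with C7-C2 slightly longer than C7-C5. It reasoned that withdrawal of electron density by the trifluoromethyl group should make C2 a poorer partner for C7. The forecaster thought the methyl group on C5 should retain the migrating carbon slightly. The forecaster judged the transition state to be central on the strength of this midpoint geometry. For the barrier, the forecaster reasoned that bridging by the carbonyl should lower the cost of the shift considerably. It expected the trifluoromethyl group next to the terminus to add only slight resistance. The forecaster inferred a single value for the barrier from these two considerations.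

The calculation locates a saddle point with a single imaginary frequency of 494i cm-1, and along the path the bonds change in one stage. The path opens with a C7-C5 distance of 1.54 Å at the reactant end of the path, and next comes a C7-C5 distance of 1.94 Å at the transition state. The forecast of 2.15 Å for C7-C5 is 0.21 Å longer than the calculated value. The new bond ends at a C7-C2 distance of 1.55 Å at the product end of the path, and the structure on the way there has a C7-C2 distance of 1.94 Å at the transition state. The forecast of 2.20 Å for C7-C2 is 0.26 Å longer than the calculated value. Set side by side, C7-C2 at the transition state, 1.94 Å, and C7-C5, 1.94 Å, are about the same. Of the stretching of the two forming and breaking bonds in the imaginary mode, C7-C2 makes up 49%.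

The next question is how far the bonding has moved. Charges are IAO charges and bond orders are Wiberg bond orders in the IAO basis, at B3LYP-D3(BJ)/def2-SVP. The two partial bonds show a bond order of 0.40 for C7-C2 at the transition state and a bond order of 0.40 for C7-C5. Two ring bonds show a bond order of 1.33 for C5-C6 and a bond order of 1.45 for C9-C3. The other two ring bonds show a bond order of 1.31 for C2-C9 and a bond order of 1.42 for C3-C6. C7-C2 has made 43% of its change in bond order, and C7-C5 has made 59% of its change in bond order. On average the two forming and breaking bonds stand at 51% of their change in bond order, with a synchronicity of 0.85 at the transition state. The blind forecast that the transition state would be central holds: the transition state is central.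

Now the energetics. Unless something else is named, an energy here is a free energy (harmonic, 1 atm) at PBE0-D3(BJ)/def2-SVP on geometries from B3LYP-D3(BJ)/def2-SVP in the gas phase, and a barrier is counted from the reactant at its lowest located minimum. The step as drawn carries a reaction energy of 2.1 kcal/mol in free energy (harmonic, 1 atm) between the separate, relaxed molecules of the two sides at PBE0-D3(BJ)/def2-SVP//B3LYP-D3(BJ)/def2-SVP in the gas phase. The climb to the saddle point comes to a 23.8 kcal/mol barrier in free energy (harmonic, 1 atm) above the reactant at its lowest located minimum at PBE0-D3(BJ)/def2-SVP//B3LYP-D3(BJ)/def2-SVP in the gas phase. The blind forecast of 23.0 kcal/mol for the barrier in free energy (harmonic, 1 atm) above the reactant at its lowest located minimum at PBE0-D3(BJ)/def2-SVP//B3LYP-D3(BJ)/def2-SVP in the gas phase lies 0.8 kcal/mol under the calculated value and counts as a hit.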